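Notes to self on the methane addition to `O=CCC=C(O)O`. Start with what the drawing shows. In `O[C:2]([OH:10])=[CH:9]C[CH:3]=[O:4]`, C2 carries two hydroxyl groups, one of them O10 with H10, and is double-bonded to C9. One methylene group separates C9 from the aldehyde carbon C3, which is double-bonded to O4. The other partner is methane, `[CH4:11]`, with nothing on C11 but hydrogens. The product is `[CH3:11][CH:3]([OH:4])C[CH2:9][C:2](=[O:10])O`: C2 is now the carbon of a carboxylic acid group, C3 is a secondary alcohol carbon bearing the new methyl group, and C9 is a methylene.

Bookkeeping of bonds. C9-H11 forms, C3-C11 forms and O4-H10 forms. C11-H11 breaks and O10-H10 breaks. C3-O4 drops to a single bond, C2-O10 rises to a double bond, and C9-C2 drops to a single bond. At the transition state the reacting atoms form a ring of eight atoms.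

What one would expect from the drawing alone. The forecaster reasoned that the methane carbon-hydrogen bond is the expensive part, since methane has no polarisation and no neighbouring group to steady a developing charge. It reasoned that C9 is only a weak base, so the barrier should be very large. The forecaster thought that the move of H11 toward C9 and the closing of C11 onto C3 should set the barrier. The shift of H10 between the oxygens was thought to be cheap, and it should wait until O4 had become alkoxide-like. The forecaster concluded that the carbon-hydrogen changes would come first and the hydroxyl proton would follow in a second stage through a single transition state. Strong bonds break while the overall change was thought to be not strongly downhill, so the transition state should sit midway.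

Now the calculation. Conventions: unless something else is named, an energy here is an electronic energy at B3LYP-D3(BJ)/def2-SVP in the gas phase, and a barrier is counted from the complex of the two partners. Also, by bond order is meant the Wiberg bond order in the IAO basis, by charge the IAO charge.

Near the reactant end, check where H10 stands between its two oxygens and where methane stands relative to C9 and C3: at 2% of the stretch of the path in which the bonds change the electronic energy at B3LYP-D3(BJ)/def2-SVP in the gas phase is 15.7 kcal/mol above the complex of the two partners, with C9-H11 at 1.98 Å (bond order 0.04), C3-C11 at 2.49 Å (0.03), O4-H10 at 1.54 Å (0.17), C11-H11 at 1.09 Å (0.91), O10-H10 at 1.00 Å (0.69).

How high is the top? The path passes over a barrier in electronic energy above the complex of the two partners at B3LYP-D3(BJ)/def2-SVP in the gas phase that comes to 48.5 kcal/mol. Single points on the same geometry give a barrier in electronic energy above the complex of the two partners at ωB97M-V/def2-TZVP//B3LYP-D3(BJ)/def2-SVP in the gas phase that comes to 52.2 kcal/mol. On the height: the blind forecast of 58.0 kcal/mol for the barrier in electronic energy above the complex of the two partners at B3LYP-D3(BJ)/def2-SVP in the gas phase lies 9.5 kcal/mol over the calculated value.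

Where on the path does the top lie? In the computed profile the transition state comes at 44% of the stretch of the path in which the bonds change. The blind forecast that the transition state would be central holds: judged by how far the bond changes have come, the transition state is central.

Which bonds move when? For the proton between the oxygens, along the path O10-H10 and O4-H10 change together. Against the carbon-carbon bond, along the path O4-H10 changes before C3-C11. For H11 against H10, the blind forecast that C9-H11 would change before O10-H10 along the path stays open: the calculation does not settle it. As to the number of stages, the forecast that the path would run in two stages does not hold: along the path the bonds change in one stage.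

Finally the product end, where the thing to look at is C3-C11 and what remains between H10 and O10: at 99% of the stretch of the path in which the bonds change the electronic energy at B3LYP-D3(BJ)/def2-SVP in the gas phase is 8.6 kcal/mol below the complex of the two partners, with C9-H11 at 1.10 Å (bond order 0.90), C3-C11 at 1.75 Å (0.93), O4-H10 at 0.99 Å (0.74), C11-H11 at 2.16 Å (0.01), O10-H10 at 1.61 Å (0.13).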